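`C[C:1](=[O:8])[CH:4]=[C:2]=[O:5].Brc1ccc([C:7]#[CH:10])cc1>>C[c:1]1[o:8][cH:10][c:7](-c2ccc(Br)cc2)[c:2](=[O:5])[cH:4]1`

`C[C:1](=[O:8])[CH:4]=[C:2]=[O:5].C[C:7]#[CH:10]>>C[c:1]1[o:8][cH:10][c:7](C)[c:2](=[O:5])[cH:4]1`

One class holds both reactions shown: taken from left to right as drawn, either one is a [4+2] cycloaddition of an alpha-oxoketene with an alkyne to a 4H-pyran-4-one.

Both members start from the same alpha-oxoketene: C1 carries a methyl group and the carbonyl oxygen O8, and C4 links it to the ketene carbon C2, which carries O5. Its partner on the left-hand side is a terminal alkyne, with C7 triple-bonded to C10 and a hydrogen on C10. The right-hand side is a single molecule in each member, built on a six-membered ring of C1, O8, C10, C7, C2 and C4, with O5 as the ketone oxygen on C2.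

Bond changes, the same for both: two bonds form, O8-C10 and C2-C7. No bond is gone outright. O8-C1 drops to a single bond, and so does C4-C2. C10-C7 goes from triple to double, and C1-C4 rises to a double bond.

The one group changed is the one on C7: 4-bromophenyl in the 4-bromophenyl member, methyl in the methyl member. On the left-hand side it sits on an alkyne carbon, on the right-hand side on the ring carbon between C10 and C2. On both sides that puts it directly on an atom whose bonds change, as C7 is an end of the new C2-C7 bond. Note for later: the bromine of the 4-bromophenyl group stands on the benzene ring carbon opposite the one attached to C7, away from every atom whose bonds change.

Two reaction energies within 1.0 kcal/mol of each other are too close to call; otherwise the more negative one is named as the lower; the structures of reactants and products were optimised once, at B3LYP-D3(BJ)/def2-SVP, and their harmonic frequencies come from that level too; a reaction energy is, for both members, the difference between the separate, relaxed molecules of the two sides, left-hand side subtracted from right-hand side; the four reaction energies are computed at B3LYP-D3(BJ)/def2-SVP for the gas phase; each free energy is that of ideal gases at 1 atm and 298.15 K; where two molecules become one, the free motion of two is traded for vibration in one, and the entropy so lost puts the reaction energy in free energy above the electronic one.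

The 4-bromophenyl member has a reaction energy of -62.3 kcal/mol in electronic energy, the methyl member one of -63.1 kcal/mol: a difference of 0.8 kcal/mol, too close to call.

In free energy the reaction energy of the 4-bromophenyl member is -42.6 kcal/mol and that of the methyl member -44.0 kcal/mol: a difference of 1.4 kcal/mol, and the methyl member lies lower.

The difference, the methyl member's reaction energy less the 4-bromophenyl member's, is what a formal exchange would cost or give: the methyl member's reaction forwards together with the 4-bromophenyl member's backwards.

On going from electronic energy to free energy the reaction energy of the 4-bromophenyl member shifts by +19.7 kcal/mol, the one of the methyl member by +19.1 kcal/mol; the difference between the two changes by 0.6 kcal/mol, from -0.8 kcal/mol to -1.4 kcal/mol.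

For 333 counted pairs from 229 reactions of the class, this change of the kind of energy shifts a reaction energy by 18.8 kcal/mol and the difference within a pair by 0.5 kcal/mol, median sizes; in eight pairs out of ten the difference changes by at most 1.1 kcal/mol; for the 217 pairs that can be ranked in electronic energy, the ranking in free energy is the same in 201, reversed in none and too close to call in 16; this pair is one of the pairs counted for the class.

For one more pair from the class, take the difference as it stands in electronic energy and use that value in free energy: eight pairs out of ten stay within 1.1 kcal/mol; the ranking is kept in 201 of 217 ranked pairs; one reaction energy alone shifts by 18.8 kcal/mol in the median, at least double the 0.5 kcal/mol of a difference; the counts compare one setting with the other and give no verdict on the harmonic treatment.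

This pair: a change of 0.6 kcal/mol in the difference, within the 1.1 kcal/mol that covers eight pairs in ten; the call is too close in electronic energy; in free energy the lower reaction energy belongs to the methyl member.

How often such an estimate holds was counted on some computed cases of the class; for further cases it may hold less often.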